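How high is the barrier for turning this amide? Begin with the drawing: `O=S(=O)(c1c[nH]c2ncccc12)N1[C@H](C)[CH2:5][N:2]([C:6](=[O:3])[c:4]2[s:1]cc(c2)C)[CH2:7]C1`. A thiophene ring with a methyl group carries the carbonyl carbon C6 at C4, the ring carbon bonded to S1, and C6 is bonded to O3 and to N2 of a piperazine ring. The other ring nitrogen holds a sulfonyl group, which leads on to a fused pair of aromatic rings. The moving part is C6-N2. What happens here is a turn around the carbon-nitrogen bond in a tertiary amide. Within the piperazine ring, C5 and C7 are both bonded to N2, and a methyl group sits on the ring carbon bonded to C5. Behind the energies and structures stands the neural network potential OrbMol v2.

The forecaster started from the nitrogen feeding its electrons into the carbonyl, which gave C6-N2 a partial double-bond character that rotation had to break. At the top, the forecaster pictured the piperazine ring standing roughly perpendicular to the amide plane, with N2 pyramidalised and no longer donating to C6. The electron-rich thiophene, competing with N2 for the carbonyl, and the crowding between that ring and the ring methylenes were taken to bring the barrier below that of a plain dialkyl amide. The distant sulfonyl group was judged a weak withdrawer that made N2 a slightly poorer donor, and the gas phase, offering no stabilisation to the polar form, pulled the same way. The forecaster treated the forms at the outset and at the finish as almost degenerate rotamers, differing only in whether C5 or C7 lay beside O3. The methyl group sat too far beyond N2 to touch the carbonyl or the thiophene, so the forecaster allowed only a tiny positive gap between them. The forecaster also saw C6-N2 stretching toward a single bond at the top.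

The numbers begin with the energy. The scale is gas-phase electronic energy, from the first minimum. The computation shows a climb of 11.4 kcal/mol to the saddle point and a return barrier of 10.1 kcal/mol. The path began from one starting conformer. Counted from the start, the final form is 1.3 kcal/mol higher. Only one of the two ways over the top was followed. At the outset C7 stands on the side of O3, and at the finish C5 does.

Then comes the geometry, point by point. C6-N2 is 1.36 Å at the outset, 1.44 Å at the top and 1.37 Å at the finish. The sum of the three bond angles at N2 reads about 335° at the top, against 360° at the outset and 358° at the finish. At the top the torsion O3-C6-N2-C7 comes to 64°; it is about 10° at the outset and about 160° at the finish. The torsion angle O3-C6-N2-C5 is about -165° at the outset, -63° at the top and about -5° at the finish. At the top C7 and C5 straddle the carbonyl plane and lean toward O3. C4-C6 turns as well on the way, and the twist about C4-C6 (zero when flat) goes from about 55° at the outset to about 0° at the top and to about 45° at the finish. At the top C6-C4 stands at 1.46 Å; it is 1.49 Å at the outset and 1.49 Å at the finish. C6-O3 passes from 1.22 Å through 1.21 Å at the top to 1.22 Å. The potential aims to copy ωB97M-V in def2-TZVPD.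

Now for the verdicts. The guess of 15.0 kcal/mol for the barrier proved 3.6 kcal/mol too high. The guess for end minus start, 0.2 kcal/mol, proved 1.1 kcal/mol too low. The forecast of 1.44 Å for the axis at the transition state met the computed value.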